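The reactant `C1CC1/[CH:3]=[CH:1]\[O:8][CH2:2][CH:4]=[CH2:9]` is an allyl vinyl ether. C3 carries a cyclopropyl group, and its double bond runs to C1, which is bonded to O8. As drawn, the cyclopropyl group and O8 stand cis across that double bond. O8 links C1 to the methylene carbon C2, and C2 is bonded to C4, whose double bond ends in the methylene carbon C9. C2, C4 and C9 bear no substituent. The two alkene ends that can meet are C3, on the vinyl part, and C9, on the allyl part.

The rearrangement is `C1CC1/[CH:3]=[CH:1]\[O:8][CH2:2][CH:4]=[CH2:9]>>C1CC1[C@@H:3]([CH2:9][CH:4]=[CH2:2])[CH:1]=[O:8]`. C3-C9 forms and O8-C2 breaks. C1-O8 rises to a double bond and C2-C4 rises to a double bond, while C3-C1 drops to a single bond and C4-C9 drops to a single bond. C3 becomes a stereocentre that holds the cyclopropyl group, the allyl chain and the aldehyde group built on C1.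

Two paths start from this one reactant and share this list of bond changes. The reacting atoms C3, C1, O8, C2, C4 and C9 form a ring of six atoms at the transition state, and the paths go by the shape of that ring: boat on one, chair on the other. Each path ends at the product `C=CC[C@@H](C=O)C1CC1`.

The forecaster reasoned that the chair would keep the two partial double bonds staggered and would avoid eclipsing of the termini. The boat would force the two ends of the array to lie over one another and would bring the central hydrogen of the allyl fragment into contact with the enol ether side. The forecaster mistakenly judged that the cyclopropyl group on C3 would take a pseudoequatorial position in the chair, where this group, being cis to O8, must be pseudoaxial. The forecaster thought that the same group would be pressed against the allyl chain in the boat. The forecaster assumed that the bare allyl fragment would push neither shape. The forecaster inferred that the intrinsic preference for the chair and a mild added penalty for the substituent in the boat would be the only discriminating factors. The forecaster expected that the chair path would have the lower barrier, by a margin typical of an unconstrained allyl vinyl ether.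

The level is ωB97M-V/def2-TZVP//B3LYP-D3(BJ)/def2-SVP in the gas phase and the energies are given in electronic energy, unless something else is named; a barrier is counted from the reactant at its lowest located minimum. For the two paths side by side, the blind forecast that the chair path would have the lower barrier holds: the barrier in electronic energy above the reactant at its lowest located minimum at ωB97M-V/def2-TZVP//B3LYP-D3(BJ)/def2-SVP in the gas phase on the chair path, 31.6 kcal/mol, is lower than that on the boat path, 36.7 kcal/mol. The blind forecast of 5.0 kcal/mol for the gap by which the chair path would lie below the other, both barriers taken in electronic energy above the reactant at its lowest located minimum at ωB97M-V/def2-TZVP//B3LYP-D3(BJ)/def2-SVP in the gas phase, came out 0.1 kcal/mol too small, which counts as a hit.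

Between the two saddle points, the barrier in electronic energy above the reactant at its lowest located minimum at ωB97M-V/def2-TZVP//B3LYP-D3(BJ)/def2-SVP in the gas phase of the chair path lies 5.1 kcal/mol below that of the boat path. The chair path is favoured over the boat path, of the paths computed. Between reactant and product, the reaction energy in electronic energy between the separate, relaxed molecules of the two sides at ωB97M-V/def2-TZVP//B3LYP-D3(BJ)/def2-SVP in the gas phase on the boat path, -17.0 kcal/mol, and that on the chair path, -16.7 kcal/mol, are about the same.

What sets the two saddle points apart? The charges are IAO charges and the bond orders are of Wiberg's kind, in the IAO basis, at B3LYP-D3(BJ)/def2-SVP. The transition state is central in both paths. The bond to compare is the breaking one, O8-C2. The share of its change in bond order that O8-C2 has made at the chair transition state, 57%, is smaller than that at the boat transition state, 64%. Within the boat structure, O8-C2 is further along than C3-C9 at the boat transition state. Within the chair structure, O8-C2 is further along than C3-C9 at the chair transition state. Elsewhere in the ring, the two paths are about the same in the share of its change in bond order that C3-C9 has made, the charge on C3, the charge on O8, the charge on C2 and the charge on C9, all at the transition state. Taken at the method used for the geometries, the barrier in electronic energy above the reactant at its lowest located minimum at B3LYP-D3(BJ)/def2-SVP in the gas phase on the chair path, 26.0 kcal/mol, is lower than that on the boat path, 29.8 kcal/mol.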